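The forecaster in this case could see the structures of the reactants and the product, the bonds that change, the level of theory and the medium. It could see no number of the calculation: no energy, no distance, no orbital, nothing of the saddle point itself.

The step as drawn is `C1C[C:6](=[CH2:1])[C:4]1=[CH2:3].C/[N:5]=[CH:2]/C1CC1>>C[N:5]1[CH2:1][C:6]2=[C:4](CC2)[CH2:3][C@@H:2]1C1CC1`. As drawn, from left to right, this step is a hetero-Diels-Alder reaction of a diene with a heterodienophile. Partner A is `[CH2:3]=[C:4]1CC[C:6]1=[CH2:1]`, which bears C1, C3, C4 and C6, and partner B is `C/[N:5]=[CH:2]/C1CC1`, which bears C2 and N5.

In partner A the two methylene ends, C1 and C3, stand on C6 and C4, and these two atoms are neighbours in a four-membered ring. In partner B the nitrogen N5 carries a methyl group and is doubly bonded to C2, which carries the cyclopropyl group. Two bonds form, C3-C2 and C1-N5. In the drawn product C4-C6 rises to a double bond, while C3-C4, C6-C1 and C2-N5 each drop to a single bond. The product holds a six-membered ring with the nitrogen in it, fused to the four-membered ring at the new double bond. The methyl group and the cyclopropyl group pass unchanged into the product, while the four-membered ring of partner A becomes a cyclobutene.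

The forecaster reasoned about the height of the barrier from the character of the two partners. It reasoned that the imine was neutral and unactivated, and that the diene was unactivated too. The forecaster argued that such a pair should offer no strong donor-acceptor match. It judged that the barrier should be that of an ordinary thermal step between neutral partners. On the lengths, the forecaster thought that the imine carbon C2 should be the more electrophilic end. It reasoned that the cyclopropyl group could stabilise developing charge at C2. The forecaster pictured a concerted but asynchronous passage. It expected both forming bonds to be still well extended at the saddle point, with C3-C2 the shorter and C1-N5 the longer of the pair. The forecaster concluded that the transition state would be central.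

The calculation takes up these questions one at a time, the energy first. What follows is electronic energy at ωB97M-V/def2-TZVP on geometries from B3LYP-D3(BJ)/def2-SVP in the gas phase, with each barrier counted from the separated molecules, wherever nothing else is named. The path computed for this step runs through the endo saddle point, though the exo one is lower in energy. Of the two orbital pairings between the partners, the gap from the HOMO of partner B to the LUMO of partner A at B3LYP-D3(BJ)/def2-SVP, 5.6 eV, is smaller than the gap from the HOMO of partner A to the LUMO of partner B at B3LYP-D3(BJ)/def2-SVP, 6.3 eV. Bringing the partners to the saddle point has a price, and the electronic distortion energy of partner A at B3LYP-D3(BJ)/def2-SVP in the gas phase, 26.6 kcal/mol, is larger than that of partner B, 12.5 kcal/mol. The 26.6 kcal/mol of electronic energy to distort partner A, the 12.5 kcal/mol of electronic energy to distort partner B and the electronic interaction energy of -17.0 kcal/mol between them add up to the barrier of 22.1 kcal/mol in electronic energy above the separated molecules at B3LYP-D3(BJ)/def2-SVP in the gas phase. The calculation arrives at a barrier that comes to 28.6 kcal/mol in electronic energy above the separated molecules at ωB97M-V/def2-TZVP//B3LYP-D3(BJ)/def2-SVP in the gas phase. The blind forecast of 25.0 kcal/mol for the barrier in electronic energy above the separated molecules at ωB97M-V/def2-TZVP//B3LYP-D3(BJ)/def2-SVP in the gas phase was 3.6 kcal/mol too low.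

Past the saddle point lies the product, with a -28.2 kcal/mol reaction energy in electronic energy between the separate, relaxed molecules of the two sides at ωB97M-V/def2-TZVP//B3LYP-D3(BJ)/def2-SVP in the gas phase. Along the path the bonds change in one stage. The saddle point itself has a single imaginary frequency of 511i cm-1. Of the stretching of the two forming bonds in the imaginary mode, C3-C2 makes up 52%.

The geometry of that point comes next, bond by bond. The optimised structure has C3-C2 at 2.20 Å at the transition state. The forecast of 2.20 Å for C3-C2 was exactly right, which counts as a hit. At the nitrogen end of the new ring the saddle point shows C1-N5 at 2.01 Å. The forecast of 2.40 Å for C1-N5 was 0.39 Å too long. The path ends with C3-C2 at 1.56 Å at the product end of the path and C1-N5 at 1.47 Å.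

How far have the bonds come by the saddle point? Bond orders are Wiberg bond orders in the IAO basis and charges are IAO charges, at B3LYP-D3(BJ)/def2-SVP. The two new contacts appear as C3-C2 with a bond order of 0.39 at the transition state and C1-N5 with a bond order of 0.47. Within partner A the same structure shows C4-C6 with a bond order of 1.36, C3-C4 with a bond order of 1.42 and C6-C1 with a bond order of 1.39. Within partner B it shows C2-N5 with a bond order of 1.47. C3-C2 has covered 40% of the way to its product bond order, and C1-N5 has covered 47% of the way to its product bond order. The two forming bonds have made 43% of their change in bond order on average. The blind forecast that the transition state would be central holds: the saddle point is central.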